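Two structures, one arrow: `[cH:4]1[c:8]([O:10][CH2:3][CH:7]=[CH2:9])c(c(c[c:1]1O)O)[C@H]1C([N+]([O-])=O)=NNc2n1ncn2>>c12ncnn2[C@@H](C2=C(O)C=[C:1](O)[C@@H:4]([C:8]2=[O:10])[CH2:9][CH:7]=[CH2:3])C(=NN1)[N+]([O-])=O`.

The forecaster thought of the ring at once. It reasoned that the ring would give up its benzene character between the two sides, and that this loss would make the step costly.

The change drawn is a Claisen rearrangement of an allyl aryl ether.

I read the drawn changes for myself. C3-O10 breaks. C9-C4 forms. O10 is bonded to C8, and C4 is a ring neighbour of C8. In the product, O10-C8 is a double bond. C7-C3 turns into a double bond too, and C9-C7 turns into a single bond. C4 carries a hydrogen on both sides of the arrow. I commit to that reading and go back to the forecaster's argument.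

The forecaster reasoned that C4 lies between two oxygen-bearing carbons and para to the other hydroxyl. It concluded that C4 should be unusually electron-rich and a good nucleophilic terminus. It thought the ring less benzene-like than plain benzene, since the ring readily adopts keto forms. The forecaster argued that both effects should lower the barrier modestly against simple allyl phenyl ether. It judged that the nitro-bearing heterocycle would affect the barrier only slightly.

Then the geometry. The forecaster pictured a dissociative transition state, with carbon-oxygen cleavage ahead of the new carbon-carbon bond. It reasoned that the electron-rich ring should bring bond formation in slightly earlier. It expected C3-O10 to be clearly stretched, and it expected C9-C4 to remain somewhat longer.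

Now I turn to the calculation.

A neural network potential named OrbMol v2 gave the structures and energies. Barriers count from the minimum at the start of the path, as gas-phase electronic energy.

I ask for the height of the step. The calculation returns a 35.3 kcal/mol barrier. The blind forecast of 34.5 kcal/mol for the barrier turned out 0.8 kcal/mol too low. The barrier belongs to one starting conformer.

Next I weigh the two sides against each other, and I find a reaction energy of 0.9 kcal/mol between the minima at either end.

Now the bonds at the saddle point. Wiberg bond orders stem from GFN2-xTB. I begin with the allyl chain, which shows C7-C3 with a bond order of 1.43 in the transition state and C9-C7 with a bond order of 1.51. In the ring I read C8-C4 with a bond order of 1.22 and C4-C1 with a bond order of 1.23. At the oxygen I note O10-C8 with a bond order of 1.37. The two drawn changes stand at C3-O10 with a bond order of 0.38 and C9-C4 with a bond order of 0.32.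

That leaves the distances. I take the breaking bond now, and the optimised structures show C3-O10 measuring 1.43 Å at the reactant end and C3-O10 measuring 2.01 Å at the saddle. The guess of 2.22 Å for C3-O10 came out 0.21 Å too long.

One bond remains, the new one. Here I read C9-C4 measuring 1.56 Å at the product end and C9-C4 measuring 2.20 Å in the transition state. The guess of 2.40 Å for C9-C4 proved 0.20 Å too long. The potential was trained to match ωB97M-V in def2-TZVPD. To match DFT on similar steps, the energy of the saddle point was lowered by three tenths of a kcal/mol.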